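The forecaster could see the structures, the bonds that change, the level and the medium, and it could see no number of the calculation. So what does the drawing itself offer? The step as drawn is `O=c1o[cH:8][cH:3][cH:4][cH:7]1.C/[CH:1]=[CH:9]/[N+](=O)[O-]>>C[C@H:1]1[C@H:8]2OC(=O)[C@H:7]([CH:4]=[CH:3]2)[C@@H:9]1[N+](=O)[O-]`. As drawn, from left to right, this step is a Diels-Alder reaction of a 2-pyrone with an alkene. Partner A is `O=c1[cH:7][cH:4][cH:3][cH:8]o1`, which bears C3, C4, C7 and C8, and partner B is `C/[CH:1]=[CH:9]/[N+](=O)[O-]`, which bears C1 and C9.

Partner A is a six-membered ring that holds one ring oxygen and a carbonyl carbon beside it. C8 stands next to the ring oxygen, and C7 stands next to the carbonyl carbon, with C3 and C4 between them on the far side of the ring. In partner B, C1 carries the methyl group and C9 carries the nitro group. Two bonds form: C7-C9 and C8-C1. C4-C3 rises to a double bond. C7-C4 drops to a single bond, C3-C8 drops to a single bond and C9-C1 drops to a single bond. That much is plain reading, and none of it tells how high the climb is or what the saddle point looks like.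

From here on the forecaster had only reasoning to go on. The forecaster reasoned that the nitro group on C9 would make partner B strongly electron poor. It reasoned that the HOMO of partner A and the LUMO of partner B should then govern the step. The forecaster expected the largest orbital coefficients at C8 and C1, but it was mistaken about C8, since the HOMO of partner A is larger at C7. From the forecaster's pairing one would expect C8-C1 to be the shorter forming bond at the transition state. The forecaster expected C7-C9 to be the longer one at that point. On the height of the climb, the forecaster thought the lactone conjugation would weaken the diene character of partner A. It thought the methyl group on C1 would also resist the attack at that carbon. The forecaster judged the barrier on these two points. The forecaster concluded that partial bond formation and an exothermic step should put the transition state in the central region of the path.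

So what has to be known? The height comes first, and before any energy can be weighed its ground has to be fixed: here the level is ωB97X-D/def2-TZVP//B3LYP-D3(BJ)/def2-SVP in the gas phase, energies are told in electronic energy and a barrier is measured from the separated molecules, save where something else is named. A preliminary figure from the geometry level is a barrier that comes to 14.2 kcal/mol in electronic energy above the separated molecules at B3LYP-D3(BJ)/def2-SVP in the gas phase. The figure that counts here is a barrier that comes to 22.1 kcal/mol in electronic energy above the separated molecules at ωB97X-D/def2-TZVP//B3LYP-D3(BJ)/def2-SVP in the gas phase. The blind forecast of 22.0 kcal/mol for the barrier in electronic energy above the separated molecules at ωB97X-D/def2-TZVP//B3LYP-D3(BJ)/def2-SVP in the gas phase proved 0.1 kcal/mol too low, which counts as a hit.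

What does the whole step come to between its two ends? The calculation has a -25.3 kcal/mol reaction energy in electronic energy between the separate, relaxed molecules of the two sides at ωB97X-D/def2-TZVP//B3LYP-D3(BJ)/def2-SVP in the gas phase.

And what does each partner pay to reach its shape at the saddle point? The electronic distortion energy of partner A at B3LYP-D3(BJ)/def2-SVP in the gas phase, 23.5 kcal/mol, is larger than that of partner B, 15.4 kcal/mol. What do the two distorted partners then get back from each other? The answer in the calculation is an electronic interaction energy of -24.6 kcal/mol between the two distorted partners at the transition state at B3LYP-D3(BJ)/def2-SVP in the gas phase.

Now the geometry has to be examined, one forming bond at a time. The optimised structure has C7-C9 measuring 2.27 Å at the transition state. The forecast of 2.50 Å for C7-C9 proved 0.23 Å too long. The other new bond comes out with C8-C1 measuring 2.08 Å. For this distance, the forecast of 2.12 Å for C8-C1 proved 0.04 Å too long, which counts as a hit. The path ends with C7-C9 measuring 1.56 Å at the product end of the path and C8-C1 measuring 1.55 Å.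

A distance alone leaves open how much bonding has actually changed, and a sceptic wants a second measure. Bond orders are Wiberg bond orders in the IAO basis and charges are IAO charges, at B3LYP-D3(BJ)/def2-SVP. Has charge passed between the partners at the saddle point? Partner A has given up 0.07 e of charge at the transition state, and partner B has taken up 0.07 e of charge at the transition state.

What of the bonds that already exist? Around the ring of partner A the saddle point has a C4-C3 bond order of 1.48 at the transition state, a C7-C4 bond order of 1.37 and a C3-C8 bond order of 1.32. In partner B the calculation has a C9-C1 bond order of 1.37.

The forming bonds are the remaining question. The bond order of C7-C9 at the transition state, 0.34, is smaller than that of C8-C1, 0.45. C7-C9 stands at 35% of its change in bond order at the transition state, and C8-C1 stands at 47% of its change in bond order. The two forming bonds have made 41% of their change in bond order on average, and the saddle point has a synchronicity of 0.86 at the transition state. The path has a single stage. On the place of the saddle point along that path, the blind forecast that the transition state would be central holds: the saddle point is central.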